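Bonds to make and break in `C/[C:9]([CH:8]=[CH2:6])=[CH:2]\COC/[CH:4]=[CH:7]/C(F)(F)F>>C[C:9]1=[CH:8][CH2:6][C@H:7](C(F)(F)F)[C@H:4]2COC[C@H:2]12`: C6-C7 and C2-C4 are the two to make, and no atom parts from a partner, since the remaining changes are among double bonds.

As drawn, from left to right, this step is an intramolecular Diels-Alder reaction.

The left side is one open-chain ether. C6 is a methylene end, double-bonded to C8; C8 is singly bonded to C9, and C9 is double-bonded to C2. From C2 a tether runs through a methylene, the ether oxygen and a second methylene to C4, and C4 is double-bonded to C7. The right side has two fused rings: a six-membered carbocycle of C2, C9, C8, C6, C7 and C4, sharing C2-C4 with a five-membered ring that holds the oxygen and both tether methylenes. C6-C8 drops to a single bond, as do C9-C2 and C7-C4. C8-C9 rises to a double bond. C9 carries a methyl group, C7 carries the trifluoromethyl group, and C2 and C4 each carry a tether methylene. On the right side, C2, C4 and C7 are drawn as stereocentres.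

A reaction energy is the difference between the reactant and the product, each at its lowest located minimum; both levels are run on one set of geometries, from B3LYP-D3(BJ)/def2-SVP; the energies are electronic, in the gas phase.

This step's reaction energy reads -37.1 kcal/mol at B3LYP-D3(BJ)/def2-SVP and -30.3 kcal/mol at B3LYP-D3(BJ)/def2-TZVP, a shift of +6.8 kcal/mol.

In this class, with 360 steps counted, the same change of level shifts the reaction energy by +6.1 kcal/mol in the median, by +5.0 kcal/mol to +7.9 kcal/mol in eight of ten; among those counted, this step lies inside that span.

For a further step of this class, the class's rule gives that step's reaction energy at B3LYP-D3(BJ)/def2-TZVP as the one at B3LYP-D3(BJ)/def2-SVP plus 6.1 kcal/mol, with a margin of 1.8 kcal/mol, that span's farthest reach from its median; what the margin covers is the shift's spread among the counted steps, not the error of either level.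

Applied to this step, the rule turns -37.1 kcal/mol into -31.0 kcal/mol (plus 6.1 kcal/mol), where B3LYP-D3(BJ)/def2-TZVP gives -30.3 kcal/mol; the two values lie 0.7 kcal/mol apart, inside the margin. This step's reaction energy is better taken from ωB97M-V/def2-TZVP, which on the same geometries gives -40.2 kcal/mol.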